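Bonds to make and break, read off `N[CH2:8][CH:4]1C[CH:2]1[CH:9]=[CH2:1]>>N/[CH:8]=[CH:4]/C/[CH:2]=[CH:9]\[CH3:1]`: C1-H8 to make, C8-H8 and C4-C2 to break. In this step, as in every member of its class, a carbon-hydrogen bond forms, a carbon-carbon bond breaks, a carbon-hydrogen bond breaks, two carbon-carbon single bonds become double bonds and a carbon-carbon double bond becomes a single bond; the members are steps that start from one molecule, all from two public data sets and recomputed here. Of a structure only the changing bonds, and which of them have an atom in common, decide on membership; 10 non-hydrogen atoms is the largest member's size.

The reactant is a cyclopropane carrying a primary amine on a side chain. C2 bears a vinyl group, with C9 attached to the ring and C1 as its terminal methylene. C4 bears an aminomethyl group: C8 holds the amine nitrogen and two hydrogens, one of them H8. The third ring atom is an unlabelled methylene carbon bonded to both C2 and C4, and the two substituted ring carbons are joined by C4-C2. H8 passes from C8 to C1, and the ring opens at C4-C2. At the saddle point the reacting atoms C1, C9, C2, C4, C8 and H8 form a ring of six atoms. In the product, an open chain with no ring, C8-C4 and C2-C9 are the new double bonds, and C1-C9 is now a single bond. C1 is a methyl group on C9, C8 bears the amino group and one hydrogen, and the unlabelled methylene links C4 to C2. The new double bonds are drawn trans at C8-C4, between the amino group and the methylene, and cis at C2-C9, between the methyl group and the methylene.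

Barriers from the minimum at the reactant end of the path, in electronic energy, in the gas phase, on geometries optimised at B3LYP-D3(BJ)/def2-SVP. This step's barrier is 33.3 kcal/mol at B3LYP-D3(BJ)/def2-SVP and 40.0 kcal/mol at ωB97M-V/def2-TZVP: it moves by +6.7 kcal/mol. The class's own record, 50 steps computed alike: a median move of +6.9 kcal/mol, eight of ten from +5.2 kcal/mol to +10.1 kcal/mol: this step lies inside that span. To estimate the barrier at ωB97M-V/def2-TZVP of a next step computed alike, take its barrier at B3LYP-D3(BJ)/def2-SVP, add the median of the class and keep 3.2 kcal/mol as allowance; eight of ten or more of the counted steps lay inside. If nothing is added, this step's barrier at B3LYP-D3(BJ)/def2-SVP is 6.7 kcal/mol off the one at ωB97M-V/def2-TZVP; adding the median gives 40.2 kcal/mol and leaves 0.2 kcal/mol: within the allowance. This step belongs to the 50 steps counted.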